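The ring of atoms in which the bonds change can be read straight from the drawn reaction, `CO[C:7]([CH:2]=[CH2:5])=[CH2:6].COC(=O)C[CH:1]=[O:9]>>COC(=O)C[C@H:1]1[CH2:5][CH:2]=[C:7](OC)[CH2:6][O:9]1`. Six atoms make up that ring: C1 and O9 of the aldehyde group, and C5, C2, C7 and C6 of the diene `[CH2:5]=[CH:2][C:7](=[CH2:6])OC`. Two bonds form, C5-C1 and C6-O9, and they close the new ring of `COC(=O)C[C@H:1]1[CH2:5][CH:2]=[C:7](OC)[CH2:6][O:9]1`. C1-O9 drops to a single bond. C5-C2 and C7-C6 each drop to a single bond as well, while C2-C7 rises to a double bond. The methoxy group stays on C7, and the side chain with the ester group stays on C1. The transition state on this path is exo. The step drawn here, read from left to right, is a hetero-Diels-Alder reaction of a diene with a heterodienophile.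

Anyone planning this reaction now has two questions. How high is the pass that these six atoms must cross? And how far does that number move when the kind of energy changes? Unless the sentence names something else, read every energy as electronic energy at ωB97M-V/def2-TZVP on geometries from B3LYP-D3(BJ)/def2-SVP in the gas phase and every barrier as measured from the separated molecules. On that footing, the saddle point has a barrier that comes to 28.5 kcal/mol in electronic energy above the separated molecules at ωB97M-V/def2-TZVP//B3LYP-D3(BJ)/def2-SVP in the gas phase.

Zero-point energy comes next on the ladder. It is the vibrational energy that every molecule keeps even at absolute zero. With that term included, the step has a barrier that comes to 30.8 kcal/mol in electronic energy with zero-point energy above the separated molecules at ωB97M-V/def2-TZVP//B3LYP-D3(BJ)/def2-SVP in the gas phase. The following rung gives a barrier that comes to 29.7 kcal/mol in enthalpy above the separated molecules at ωB97M-V/def2-TZVP//B3LYP-D3(BJ)/def2-SVP in the gas phase.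

Going from electronic energy to free energy (harmonic, 1 atm) at B3LYP-D3(BJ)/def2-SVP in the gas phase raises the barrier, counted from the separated molecules, by 16.2 kcal/mol. The step then carries a barrier that comes to 44.7 kcal/mol in free energy (harmonic, 1 atm) above the separated molecules at ωB97M-V/def2-TZVP//B3LYP-D3(BJ)/def2-SVP in the gas phase. Handling the low modes another way gives a barrier that comes to 45.2 kcal/mol in free energy (low modes after Grimme, 1 atm) above the separated molecules at ωB97M-V/def2-TZVP//B3LYP-D3(BJ)/def2-SVP in the gas phase.

The standard state is the last choice on the ladder. The harmonic treatment now gives a barrier that comes to 42.8 kcal/mol in free energy (harmonic, 1 M) above the separated molecules at ωB97M-V/def2-TZVP//B3LYP-D3(BJ)/def2-SVP in the gas phase. The other treatment of the low modes gives a barrier that comes to 43.3 kcal/mol in free energy (low modes after Grimme, 1 M) above the separated molecules at ωB97M-V/def2-TZVP//B3LYP-D3(BJ)/def2-SVP in the gas phase.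

Where does the path end once the ring has closed? The path has a reaction energy of -13.0 kcal/mol in electronic energy between the minima at the two ends of the path at B3LYP-D3(BJ)/def2-SVP in the gas phase. It also has a reaction energy of -14.5 kcal/mol in electronic energy between the minima at the two ends of the path at ωB97M-V/def2-TZVP//B3LYP-D3(BJ)/def2-SVP in the gas phase.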